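`O=[N+]([O-])c1cccc(-[c:10]2[n:8][n:3][cH:4][n:1][n:11]2)c1.CO[C:5]#[CH:2]>>CO[C:5]1=[CH:2][C@@H:4]2[N:3]=[N:8][C@@:10]1(c1cccc([N+](=O)[O-])c1)[N:11]=[N:1]2`

`Br[c:10]1[n:8][n:3][cH:4][n:1][n:11]1.CO[C:5]#[CH:2]>>CO[C:5]1=[CH:2][C@@H:4]2[N:3]=[N:8][C@@:10]1(Br)[N:11]=[N:1]2`

The two reactions shown share their class: either one, taken from left to right as drawn, is a Diels-Alder reaction of an azine with an alkyne.

In the 3-nitrophenyl member and the bromo member alike, the left-hand side holds two molecules: the same alkyne, with a methoxy group on C5 and a hydrogen on C2, and a six-membered ring of the atoms C10, N8, N3, C4, N1 and N11, in which C4 carries a hydrogen. The right-hand side of each holds one molecule, a bicycle with C10 and C4 as its bridgeheads, joined by three bridges of two atoms each: C5 and C2, N8 and N3, N11 and N1. Two bonds form, C10-C5 and C4-C2, and they tie the two alkyne carbons to the two ring carbons. No bond is gone outright. C5-C2, a triple bond on the left-hand side, is a double bond on the right-hand side. C10-N11, C10-N8, N1-C4 and N3-C4 each drop to a single bond, and N11-N1 and N8-N3 each rise to a double bond. The one group that is changed stands on C10, on both sides of the reaction, and so on an atom whose bonds change. In the bromo member it is a bromine atom, bonded directly to C10. In the 3-nitrophenyl member a carbon of a phenyl ring is bonded to C10, and the nitro group sits further off, meta to that link.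

Two reaction energies within 1.0 kcal/mol of each other are too close to call; otherwise the more negative one is named as the lower; for both members the reaction energy is taken between the separate, relaxed molecules of the two sides, right-hand side less left-hand side; reactants and products keep the structures optimised at B3LYP-D3(BJ)/def2-SVP, where their harmonic frequencies are computed as well; the level B3LYP-D3(BJ)/def2-SVP and the gas phase are common to the four reaction energies; each free energy is that of ideal gases at 1 atm and 298.15 K; both reactions join two molecules into one; the entropy lost with the free motion of two molecules enters only the free energy, with a plus sign.

Taken in electronic energy, the reaction energy is -44.7 kcal/mol in the 3-nitrophenyl member's case and -46.9 kcal/mol in the bromo member's: the bromo member is lower in reaction energy by 2.2 kcal/mol.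

In free energy, -27.9 kcal/mol is computed as the reaction energy of the 3-nitrophenyl member, -29.8 kcal/mol as that of the bromo member; the difference comes to 1.9 kcal/mol, and the lower value belongs to the bromo member.

The difference, the bromo member's reaction energy less the 3-nitrophenyl member's, is what a formal exchange would cost or give: the bromo member's reaction forwards together with the 3-nitrophenyl member's backwards.

Between electronic energy and free energy the shifts in reaction energy are +16.8 kcal/mol for the 3-nitrophenyl member, +17.1 kcal/mol for the bromo member; the difference between the two changes by 0.3 kcal/mol, from -2.2 kcal/mol to -1.9 kcal/mol.

From 84 reactions of this class 100 pairs were formed and counted: by size, reaction energies shift by 16.9 kcal/mol in the median and differences change by 1.0 kcal/mol; eight in ten differences change by no more than 1.6 kcal/mol; a lower member can be named in electronic energy in 82 pairs: in free energy the same member is lower in 77, the other in none, and the call is too close in 5; this pair was itself counted for the class.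

For one more pair from the class, the difference in electronic energy serves as the estimate in free energy, to within 1.6 kcal/mol eight times out of ten; in 77 of the 82 ranked pairs the lower member stays the same; for a single reaction energy the median shift is 16.9 kcal/mol: at least twice a difference's 1.0 kcal/mol; the accuracy of the harmonic treatment is not what these counts test.

The rule, applied to this pair, misses by 0.3 kcal/mol, within the 1.6 kcal/mol allowed; in electronic energy as in free energy, the lower reaction energy belongs to the bromo member.

How often such an estimate holds was counted on some computed cases of the class; for further cases it may hold less often.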